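Begin with me at the reactant end of the path, and read the step as drawn: `c1ccc([C:5]#[N+:2][S-:1])cc1.C/[CH:6]=[CH:4]\c1ccco1>>C[C@@H:6]1[C:5](c2ccccc2)=[N:2][S:1][C@@H:4]1c1ccco1`.

On the left you have two molecules. One is `c1ccc([C:5]#[N+:2][S-:1])cc1`. Follow its chain of atoms: a phenyl ring carries C5, C5 is joined to N2 by a triple bond, and N2 is joined to S1. N2 bears the formal positive charge, S1 the formal negative charge. The other molecule is `C/[CH:6]=[CH:4]\c1ccco1`. Its double bond is C6-C4; C6 carries a methyl group and C4 carries a furan ring.

Now look to the right, at `C[C@@H:6]1[C:5](c2ccccc2)=[N:2][S:1][C@@H:4]1c1ccco1`. Two bonds form: C5-C6 and S1-C4. Mind which atom goes with which: C5, the carbon with the phenyl ring, is joined to C6, the carbon with the methyl group, and S1 is joined to C4, the carbon with the furan ring. The product holds a five-membered ring. Its atoms are S1, N2, C5, C6 and C4. C5-N2 is drawn triple on the left and double on the right, and C6-C4 drops to a single bond. C6 and C4 are both drawn as stereocentres, and each keeps its substituent.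

The step drawn here, read from left to right, is a 1,3-dipolar cycloaddition of a nitrile sulfide to an alkene.

Two conventions for you, and then we walk the path. Here the level is B3LYP-D3(BJ)/def2-SVP in the gas phase, energies are told in electronic energy and a barrier is measured from the complex of the two partners, save where something else is named. For the bonds, the charges are IAO charges and the bond orders are of Wiberg's kind, in the IAO basis.

Keep your eye on the pair C5 and C6, and on the pair S1 and C4, as you go along the climb. The point at 24% of the stretch of the path in which the bonds change has an electronic energy at B3LYP-D3(BJ)/def2-SVP in the gas phase of 17.6 kcal/mol above the complex of the two partners, with 2.28 Å for C5-C6 (bond order 0.24), 2.90 Å for S1-C4 (0.15).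

Where does the transition state lie? The transition state comes at 30% of the stretch of the path in which the bonds change.

How high does the path stand there? The calculation finds a barrier of 18.0 kcal/mol at B3LYP-D3(BJ)/def2-SVP in the gas phase, in electronic energy, above the complex of the two partners. Beside it you can set a barrier of 21.6 kcal/mol at ωB97M-V/def2-TZVP//B3LYP-D3(BJ)/def2-SVP in the gas phase, in electronic energy, above the complex of the two partners.

How far have the two forming bonds come at that saddle point? At the transition state the two forming bonds stand, on average, at 27% of their change in bond order; under 40% counts as early and over 60% as late, so it is early; the per cent of the stretch measures something else, the place on the way.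

Do the two bonds change together, or one after the other? Along the path S1-C4 lags behind C5-C6. Put in figures for you, C5-C6 reaches half of its change at 38% of the stretch of the path in which the bonds change, and S1-C4 reaches half of its change at 54% of that stretch. The path runs in one stage.

Now go past the saddle point and look once again at C5-C6 and S1-C4 on the descent. The point at 76% of the stretch of the path in which the bonds change has an electronic energy at B3LYP-D3(BJ)/def2-SVP in the gas phase of 6.0 kcal/mol below the complex of the two partners, with 1.59 Å for C5-C6 (bond order 0.92), 2.40 Å for S1-C4 (0.65).

At 76% of that stretch the path is not yet at its end: the energy there lies 20.7 kcal/mol above the minimum at the product end of the path. For the whole step, the computed figure is a -26.7 kcal/mol reaction energy at B3LYP-D3(BJ)/def2-SVP in the gas phase, in electronic energy, between the minima at the two ends of the path. B3LYP-D3(BJ)/def2-SVP puts this step's reaction energy too high: on the same geometries ωB97M-V/def2-TZVP gives -38.2 kcal/mol.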